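Bonds to make and break in `O=[C:8]1[C@@H:11]2[CH:5]=[C:2](c3ccccc3)[C@H:6]([O:9]1)[CH:7]=[C:10]2C(F)F>>O=[C:8]=[O:9].FC(F)[c:10]1[cH:11][cH:5][c:2](-c2ccccc2)[cH:6][cH:7]1`: two bonds break, C11-C8 and C6-O9, and no pair of atoms gets a bond it lacks in the adduct. As drawn, from left to right, this step is a retro-Diels-Alder loss of carbon dioxide from the bicyclic adduct of a 2-pyrone and an alkyne. Note to self, read the adduct by its bridges. C11 and C6 are the bridgeheads, each a stereocentre carrying one hydrogen, and three two-atom bridges run between them. One bridge is the lactone link: C8 sits on C11, O9 sits on C6, and C8 also carries the carbonyl oxygen. The second bridge is C5 and C2, joined by a double bond, with C5 on C11 and C2 on C6; C2 carries the phenyl group. The third is C10 and C7, also joined by a double bond, with C10 on C11 and C7 on C6; C10 carries the difluoromethyl group. The two carbon bridges and the bridgeheads make up a six-membered carbon ring. In the carbon dioxide that leaves, C8 is the central atom and O9-C8 rises to a double bond. The carbon ring ends up as a benzene ring: C11-C5, C11-C10, C2-C6 and C6-C7 gain double-bond character, and C5-C2 and C10-C7, double as drawn, drop in order. On that ring C10 and C2 stand para to each other, and the product has no stereocentre. As its zero a barrier has the reactant at its lowest located minimum; barriers are told in electronic energy, at B3LYP-D3(BJ)/def2-SVP; no structure was relaxed in a solvent model: each such model acts on the gas-phase geometries as they are. For this step a barrier of 15.9 kcal/mol in the gas phase stands beside one of 15.0 kcal/mol in a conductor-like polarizable continuum model of acetonitrile; that makes a shift of -0.9 kcal/mol. Among the steps counted for the class, 367 in all, the median shift of the barrier is -1.0 kcal/mol; eight of ten lie between -1.8 kcal/mol and -0.2 kcal/mol; this step, itself counted, lies within that span. As for a further step of this class, the barrier in the gas phase less 1.0 kcal/mol serves as the estimate of the one in the conductor-like model of acetonitrile, the margin being 0.8 kcal/mol, the farthest that the span runs from its median; the margin speaks of the shift alone and leaves open whether the continuum model is right; more than half of the median shift is margin here (0.8 kcal/mol of 1.0 kcal/mol): the direction carries to a further step, the size much less so. With this step's own numbers the rule reads 15.9 kcal/mol less 1.0 kcal/mol, or 14.9 kcal/mol, and the calculation in the conductor-like model of acetonitrile has 15.0 kcal/mol; the two lie 0.1 kcal/mol apart, inside the margin; with nothing taken off the gap would be 0.9 kcal/mol.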